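The step `CC[C:2]#[N+:9][O-:8].CC/[CH:5]=[CH:7]/C>>CC[C:2]1=[N:9][O:8][C@@H:5](CC)[C@@H:7]1C` has two bonds to make, C2-C7 and O8-C5, and none to break. C7-C5 drops to a single bond. C2-N9 is drawn as a triple bond on the left and as a double bond on the right, and the formal charges on N9 and O8 are gone on the right. C2 keeps its ethyl group, C5 its ethyl group and C7 its methyl group, so the alkene carbon with the ethyl group ends up bonded to oxygen and the one with the methyl group ends up bonded to carbon. The step drawn here, read from left to right, is a 1,3-dipolar cycloaddition of a nitrile oxide to an alkene.

At the saddle point the reacting atoms form a ring of five atoms: C2, N9, O8, C5 and C7. That saddle point and the minima on both sides were optimised at B3LYP-D3(BJ)/def2-SVP, and every other level discussed here is a single point on those geometries. How high is the barrier at the level of the geometry? How large is the reaction energy there? And how far do the two numbers differ from level to level, with the geometries left as they are?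

Unless something else is named, barriers are counted from the separated molecules and given in electronic energy, in the gas phase, at B3LYP-D3(BJ)/def2-SVP. For the geometry's own level the calculation arrives at a 10.4 kcal/mol barrier at B3LYP-D3(BJ)/def2-SVP in the gas phase, in electronic energy, above the separated molecules. The step as a whole carries a reaction energy of -44.0 kcal/mol at B3LYP-D3(BJ)/def2-SVP in the gas phase, in electronic energy, between the separate, relaxed molecules of the two sides.

Two levels share the functional of this reference and differ from it in basis set. How far does the barrier differ when the basis set alone is another? One of the two returns a 9.0 kcal/mol barrier at B3LYP-D3(BJ)/6-31G(d)//B3LYP-D3(BJ)/def2-SVP in the gas phase, in electronic energy, above the separated molecules. Beside that barrier stands a reaction energy of -47.2 kcal/mol at B3LYP-D3(BJ)/6-31G(d)//B3LYP-D3(BJ)/def2-SVP in the gas phase, in electronic energy, between the separate, relaxed molecules of the two sides. With B3LYP-D3(BJ)/def2-SVP as the reference, B3LYP-D3(BJ)/6-31G(d)//B3LYP-D3(BJ)/def2-SVP gives a barrier, counted from the separated molecules, that is 1.4 kcal/mol lower, in electronic energy in the gas phase. The other returns a 13.0 kcal/mol barrier at B3LYP-D3(BJ)/def2-TZVP//B3LYP-D3(BJ)/def2-SVP in the gas phase, in electronic energy, above the separated molecules. The step there comes with a reaction energy of -39.0 kcal/mol at B3LYP-D3(BJ)/def2-TZVP//B3LYP-D3(BJ)/def2-SVP in the gas phase, in electronic energy, between the separate, relaxed molecules of the two sides. With B3LYP-D3(BJ)/def2-SVP as the reference, B3LYP-D3(BJ)/def2-TZVP//B3LYP-D3(BJ)/def2-SVP gives a barrier, counted from the separated molecules, that is 2.6 kcal/mol higher, in electronic energy in the gas phase.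

One further level remains on the basis set of the reference. What does it give for the same structures? It delivers a 17.7 kcal/mol barrier at B3LYP/def2-SVP//B3LYP-D3(BJ)/def2-SVP in the gas phase, in electronic energy, above the separated molecules. Paired with that barrier is a reaction energy of -36.8 kcal/mol at B3LYP/def2-SVP//B3LYP-D3(BJ)/def2-SVP in the gas phase, in electronic energy, between the separate, relaxed molecules of the two sides. With B3LYP-D3(BJ)/def2-SVP as the reference, B3LYP/def2-SVP//B3LYP-D3(BJ)/def2-SVP gives a barrier, counted from the separated molecules, that is 7.3 kcal/mol higher, in electronic energy in the gas phase.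

The last two levels bring other functionals, each with its own basis set. The first of this pair assigns the step a 15.6 kcal/mol barrier at M06-2X/6-311+G(d,p)//B3LYP-D3(BJ)/def2-SVP in the gas phase, in electronic energy, above the separated molecules. Its companion number is a reaction energy of -49.0 kcal/mol at M06-2X/6-311+G(d,p)//B3LYP-D3(BJ)/def2-SVP in the gas phase, in electronic energy, between the separate, relaxed molecules of the two sides. With B3LYP-D3(BJ)/def2-SVP as the reference, M06-2X/6-311+G(d,p)//B3LYP-D3(BJ)/def2-SVP gives a barrier, counted from the separated molecules, that is 5.2 kcal/mol higher, in electronic energy in the gas phase. The second assigns the step a 16.9 kcal/mol barrier at ωB97X-D/def2-TZVP//B3LYP-D3(BJ)/def2-SVP in the gas phase, in electronic energy, above the separated molecules. With it comes a reaction energy of -45.7 kcal/mol at ωB97X-D/def2-TZVP//B3LYP-D3(BJ)/def2-SVP in the gas phase, in electronic energy, between the separate, relaxed molecules of the two sides. With B3LYP-D3(BJ)/def2-SVP as the reference, ωB97X-D/def2-TZVP//B3LYP-D3(BJ)/def2-SVP gives a barrier, counted from the separated molecules, that is 6.5 kcal/mol higher, in electronic energy in the gas phase.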